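`O=[N+]([O-])c1ccc([Se@@:5]([CH2:4][CH3:6])=[O:7])cc1`

Notes to self, starting from the structures as drawn. Se5 carries three groups: the oxygen O7, drawn with a double bond; a para-nitrophenyl ring; and an ethyl group, attached through its methylene carbon C4. C4 holds two hydrogens and is joined to C6. C6 is the methyl end of the ethyl group, and one of its three hydrogens is the named H6. Neither carbon bears any other group. The nitro group stands on the ring carbon opposite the one bonded to Se5, and it is drawn with a positive nitrogen and a negative oxygen. The selenium in the reactant is drawn with a defined configuration.

The whole reaction, with labels: `O=[N+]([O-])c1ccc([Se@@:5]([CH2:4][CH3:6])=[O:7])cc1>>[CH2:6]=[CH2:4].O=[N+]([O-])c1ccc([Se:5][OH:7])cc1`.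

The step drawn here, read from left to right, is a selenoxide syn elimination.

Now the bookkeeping, one molecule at a time. On the left stands a single molecule, the aryl ethyl selenoxide `CC[Se@@](=O)c1ccc([N+](=O)[O-])cc1`. On the right stand two: ethene, `C=C`, and the aryl selenenic acid, `O=[N+]([O-])c1ccc([Se]O)cc1`. The two carbons of the ethyl group end up as the ethene, and everything else ends up in the selenium product.

Going through the named atoms, H6 starts on C6 and ends on O7. So H6-O7 forms and H6-C6 breaks: the hydrogen moves from the methyl carbon to the oxygen on selenium. C4-Se5 breaks, which detaches the two-carbon unit from selenium. C6-C4, drawn single on the left, rises to a double bond, and Se5-O7 drops from a double to a single bond. That makes one bond formed, two broken and two changed in order, all in the same step. O7 stays on Se5 on both sides of the arrow, now as a hydroxyl group. The selenium in the product carries just two groups, the aryl ring and that hydroxyl, and no configuration is drawn there. The aryl ring and its nitro group appear unchanged on both sides. They take no part in the listed bond changes, but they remain attached to Se5 throughout.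

Energies are electronic, at B3LYP-D3(BJ)/def2-SVP in the gas phase, counted from the minimum at the reactant end of the path; how far a bond has come means the share made of its change in Wiberg bond order between the path's two ends. The step has a barrier of 18.3 kcal/mol and a reaction energy of -3.4 kcal/mol. At the saddle point H6-O7 measures 1.33 Å (bond order 0.37), H6-C6 measures 1.30 Å (bond order 0.52) and C4-Se5 measures 2.52 Å (bond order 0.43). The 73 steps of its class, computed alike, have a median of 46% for how far the three forming and breaking bonds have come at the saddle point, and eight of ten lie between 44% and 48%; here it is 47% on the mean: this step lies at the upper edge of that span, within a point of its end. Halved at the median of their reaction energies, -6.7 kcal/mol, these steps show a median of 46% at the saddle points of the more downhill half and of 47% in the other half: within a point of each other: in this class the two halves do not part; this step is of the less downhill half. Three classes, computed alike and ordered by their median reaction energies, each with that median and, behind it, the median of how far the bonds have come at its saddle points: 84 steps of the kind a gas-phase insertion of a singlet carbene into the O-H bond of a single alcohol molecule: -62.1 kcal/mol, 50%; 70 steps of the kind a ring closure of an alpha-diazoimine to a 1,2,3-triazole: -21.4 kcal/mol, 20%; this step's own class, 73 steps: -6.7 kcal/mol, 46%. Within 2 points of the median of this step's class: there lie eight of ten or more of its steps, and so much a next step of the class has to allow for. On the same geometries the more reliable ωB97M-V/def2-TZVP gives this step a barrier of 26.1 kcal/mol.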